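`C[C:7](C)(/[N:5]=[CH:4]\[C:6]#[N:1])[CH3:2]`

Notes to self, starting with the bonds. C2-C6 forms and C4-N1 forms, while C7-C2 breaks. That is the whole list of bonds made and broken in `C[C:7](C)(/[N:5]=[CH:4]\[C:6]#[N:1])[CH3:2]>>C[C:7](C)=[N:5][CH:4]1[N:1]=[C:6]1[CH3:2]`.

Reading the reactant `C[C:7](C)(/[N:5]=[CH:4]\[C:6]#[N:1])[CH3:2]`: C7 is the quaternary carbon of the tert-butyl group, it carries the methyl carbon C2 and is bonded to the imine nitrogen N5. N5 is double-bonded to C4, and C4 holds the cyano group, C6 with N1. In the product `C[C:7](C)=[N:5][CH:4]1[N:1]=[C:6]1[CH3:2]` the methyl carbon C2 has left C7 and sits on C6. N1 is now bonded to C4, so C4, N1 and C6 make up a three-membered ring as drawn. The bookkeeping of the remaining bonds is read off the drawings. C7-N5 rises to a double bond. C4-N5 drops to a single bond. C6-N1 goes from the triple bond of the cyano group to a double bond inside the new ring.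

At the saddle point the reacting atoms form a ring of six atoms: C7, C2, C6, N1, C4 and N5.

The geometries, meaning the saddle point and the minima on both sides, were optimised at B3LYP-D3(BJ)/def2-SVP. Every other level named below is a single point on those structures. Convention for these notes: unless something else is named, an energy here is an electronic energy at B3LYP-D3(BJ)/def2-SVP in the gas phase, and a barrier is counted from the minimum at the reactant end of the path.

Questions to keep open while reading on. How high is the barrier for moving a methyl group this way? What does going from the geometry's own level to each of the three other levels do to that number?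

Shifts come before the barriers, one level after another. For the same level without its dispersion term, in electronic energy in the gas phase, the change from B3LYP-D3(BJ)/def2-SVP to B3LYP/def2-SVP//B3LYP-D3(BJ)/def2-SVP moves the barrier, counted from the minimum at the reactant end of the path, by 0.7 kcal/mol, which counts as about the same. Next level: in electronic energy in the gas phase, the change from B3LYP-D3(BJ)/def2-SVP to M06-2X/def2-TZVP//B3LYP-D3(BJ)/def2-SVP raises the barrier, counted from the minimum at the reactant end of the path, by 7.7 kcal/mol. And the third: in electronic energy in the gas phase, the change from B3LYP-D3(BJ)/def2-SVP to ωB97M-V/def2-TZVP//B3LYP-D3(BJ)/def2-SVP raises the barrier, counted from the minimum at the reactant end of the path, by 8.3 kcal/mol.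

Now the barriers themselves, same order of levels: keeping the structures of the saddle point and of the minima on both sides as B3LYP-D3(BJ)/def2-SVP gave them, the barrier in electronic energy above the minimum at the reactant end of the path in the gas phase is 74.5 kcal/mol at B3LYP-D3(BJ)/def2-SVP, 75.2 kcal/mol at B3LYP/def2-SVP, 82.2 kcal/mol at M06-2X/def2-TZVP and 82.8 kcal/mol at ωB97M-V/def2-TZVP.

The reaction energies get their own paragraph. The geometry's own level yields a reaction energy in electronic energy between the minima at the two ends of the path at B3LYP-D3(BJ)/def2-SVP in the gas phase that comes to 23.4 kcal/mol. The single points then supply a reaction energy in electronic energy between the minima at the two ends of the path at B3LYP/def2-SVP//B3LYP-D3(BJ)/def2-SVP in the gas phase that comes to 20.8 kcal/mol. After that comes a reaction energy in electronic energy between the minima at the two ends of the path at M06-2X/def2-TZVP//B3LYP-D3(BJ)/def2-SVP in the gas phase that comes to 24.0 kcal/mol. The remaining entry is a reaction energy in electronic energy between the minima at the two ends of the path at ωB97M-V/def2-TZVP//B3LYP-D3(BJ)/def2-SVP in the gas phase that comes to 25.0 kcal/mol.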